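`C[CH2:9][C@H:3](CCC#N)[N+:7](C)(C)[O-:8]`

A: Start with the groups on the reacting atoms. C3 carries N7, a formally positive nitrogen that bears two methyl groups and the formally negative O8. C3 also carries a chain ending in a cyano group. Its neighbour C9 is a methylene with a methyl group and H9.

B: And the step as drawn?

A: It is `C[CH2:9][C@H:3](CCC#N)[N+:7](C)(C)[O-:8]>>C/[CH:9]=[CH:3]\CCC#N.C[N:7](C)[OH:8]`.

B: Which bonds change?

A: H9-O8 forms, H9-C9 breaks and C3-N7 breaks. C9-C3 rises to a double bond. The two formal charges are gone on the right-hand side, where O8 bears the former H9.

The step drawn here, read from left to right, is a Cope elimination.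

B: What would one expect from the structures alone?

A: The forecaster pictured all three drawn bond changes in one concerted move. It reasoned that the charge-separated reactant should be high in energy. The forecaster argued that the new pi bond and the strong oxygen-hydrogen bond should outweigh the carbon-hydrogen and carbon-nitrogen bonds lost, so the step should release energy.

B: Then how high is the climb? Name your terms.

A: The setting, unless another is named: electronic energy, ωB97M-V/def2-TZVP//B3LYP-D3(BJ)/def2-SVP, the gas phase, with a barrier measured from the reactant at its lowest located minimum. The calculation places the saddle point at a barrier of 29.6 kcal/mol in electronic energy above the reactant at its lowest located minimum at ωB97M-V/def2-TZVP//B3LYP-D3(BJ)/def2-SVP in the gas phase. The blind forecast of 28.0 kcal/mol for the barrier in electronic energy above the reactant at its lowest located minimum at ωB97M-V/def2-TZVP//B3LYP-D3(BJ)/def2-SVP in the gas phase proved 1.6 kcal/mol too low, which counts as a hit.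

B: That is the bare electronic energy. What comes next?

A: Zero-point energy, the vibrational energy that a molecule keeps even in its lowest state. With that term the step has a barrier of 25.6 kcal/mol in electronic energy with zero-point energy above the reactant at its lowest located minimum at ωB97M-V/def2-TZVP//B3LYP-D3(BJ)/def2-SVP in the gas phase.

B: Then enthalpy?

A: Enthalpy gives a barrier of 25.5 kcal/mol in enthalpy above the reactant at its lowest located minimum at ωB97M-V/def2-TZVP//B3LYP-D3(BJ)/def2-SVP in the gas phase. The free energy comes to a barrier of 26.0 kcal/mol in free energy (harmonic, 1 atm) above the reactant at its lowest located minimum at ωB97M-V/def2-TZVP//B3LYP-D3(BJ)/def2-SVP in the gas phase.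

B: And the treatment of the low modes?

A: That version gives a barrier of 25.7 kcal/mol in free energy (low modes after Grimme, 1 atm) above the reactant at its lowest located minimum at ωB97M-V/def2-TZVP//B3LYP-D3(BJ)/def2-SVP in the gas phase.

B: Which leaves the standard state.

A: There the step has a barrier of 26.0 kcal/mol in free energy (harmonic, 1 M) above the reactant at its lowest located minimum at ωB97M-V/def2-TZVP//B3LYP-D3(BJ)/def2-SVP in the gas phase, and its counterpart is a barrier of 25.7 kcal/mol in free energy (low modes after Grimme, 1 M) above the reactant at its lowest located minimum at ωB97M-V/def2-TZVP//B3LYP-D3(BJ)/def2-SVP in the gas phase.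

B: Where does the step lead?

A: The path ends with a -6.9 kcal/mol reaction energy in electronic energy between the minima at the two ends of the path at ωB97M-V/def2-TZVP//B3LYP-D3(BJ)/def2-SVP in the gas phase. The step also shows a -9.3 kcal/mol reaction energy in electronic energy between the minima at the two ends of the path at B3LYP-D3(BJ)/def2-SVP in the gas phase.

B: And once the products part?

A: The step has a 5.8 kcal/mol reaction energy in electronic energy between the separate, relaxed molecules of the two sides at ωB97M-V/def2-TZVP//B3LYP-D3(BJ)/def2-SVP in the gas phase. On the energy of the whole reaction, the blind forecast of -14.0 kcal/mol for the reaction energy in electronic energy between the separate, relaxed molecules of the two sides at ωB97M-V/def2-TZVP//B3LYP-D3(BJ)/def2-SVP in the gas phase proved 19.8 kcal/mol too low.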